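The forecaster pictured a three-nitrogen dipole and an alkyne short of electrons.

The step as drawn is `CCOC(=O)[N-:4]/[N+:1](C)=[N:6]/C.FC(F)(F)[C:9]#[CH:7]>>CCOC(=O)[N:4]1[N:1](C)[N:6](C)[CH:7]=[C:9]1C(F)(F)F`. The step drawn here, read from left to right, is a 1,3-dipolar cycloaddition of an azimine to an alkyne. Partner A is `CCOC(=O)[N-:4]/[N+:1](C)=[N:6]/C`, which bears N1, N4 and N6, and partner B is `[CH:7]#[C:9]C(F)(F)F`, which bears C7 and C9. In partner A the chain of nitrogens runs N4, N1, N6: N4 bears the ester group and the formal negative charge, N1 bears a methyl group and the formal positive charge, and N6 bears the other methyl group. In partner B, C9 bears the trifluoromethyl group and C7 bears the hydrogen. Two bonds form, N6-C7 and N4-C9, the N1-N6 double bond becomes a single bond, and the product is a five-membered ring of N4, N1, N6, C7 and C9 with C7 and C9 doubly bonded.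

Which of the new bonds should be shorter at the saddle point? The forecaster reasoned that the trifluoromethyl group would make C7 the more electrophilic carbon of the alkyne, since negative charge on C9 should be stabilised beside that group. It argued that the ester group would share the charge of N4 and blunt that end of the dipole, which would leave N6 the more nucleophilic end. It expected both bonds to form in a single transition state, with N6-C7 clearly shorter and N4-C9 trailing. The forecaster assumed a small gap between this dipole and this alkyne, and it judged the barrier above the complex from that gap. It concluded that the progress expected in the shorter bond should make the transition state central.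

The calculation starts from the shape of the path. The path runs in one stage, and the saddle point on it has a single imaginary frequency of 318i cm-1.

Where do the new bonds stand there? The optimised structure has an N6-C7 distance of 2.09 Å at the transition state. The forecast of 2.15 Å for N6-C7 came out 0.06 Å too long, which counts as a hit. Turning to the carbon that bears the trifluoromethyl group, the structure has an N4-C9 distance of 2.28 Å. The forecast of 2.45 Å for N4-C9 came out 0.17 Å too long. For scale, the finished ring has an N6-C7 distance of 1.41 Å at the product end of the path and an N4-C9 distance of 1.43 Å.

How far has the bonding gone at that point? By bond order is meant the Wiberg bond order in the IAO basis, by charge the IAO charge, at B3LYP-D3(BJ)/def2-SVP. The new bonds show a bond order of 0.35 for N6-C7 at the transition state and a bond order of 0.24 for N4-C9. The old framework shows a bond order of 2.50 for C7-C9, a bond order of 1.35 for N6-N1 and a bond order of 1.30 for N4-N1. N6-C7 has made 31% of its change in bond order, and N4-C9 has made 24% of its change in bond order. The two forming bonds have made 28% of their change in bond order on average. The blind forecast that the transition state would be central does not hold: the transition state is early.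

What passes between the partners at the saddle point? Partner A has given up 0.10 e of charge at the transition state, and partner B has taken up 0.10 e of charge at the transition state.

What does it cost to bring the two partners into this geometry? What follows is electronic energy at B3LYP-D3(BJ)/def2-TZVP on geometries from B3LYP-D3(BJ)/def2-SVP in the gas phase wherever nothing else is named, with each barrier counted from the complex of the two partners. The electronic distortion energy of partner A at B3LYP-D3(BJ)/def2-SVP in the gas phase, 7.6 kcal/mol, is smaller than that of partner B, 11.2 kcal/mol. Against that cost stands an electronic interaction energy of -16.8 kcal/mol between the two distorted partners at the transition state at B3LYP-D3(BJ)/def2-SVP in the gas phase.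

The whole step comes to a reaction energy of -51.7 kcal/mol in electronic energy between the minima at the two ends of the path at B3LYP-D3(BJ)/def2-TZVP//B3LYP-D3(BJ)/def2-SVP in the gas phase.

How high is the barrier itself? The barrier in electronic energy above the complex of the two partners in the gas phase, always with the saddle point and the minima on both sides as optimised at B3LYP-D3(BJ)/def2-SVP, comes to 11.5 kcal/mol at B3LYP-D3(BJ)/def2-SVP, 13.6 kcal/mol at B3LYP/6-31G(d), 11.5 kcal/mol at B3LYP-D3(BJ)/6-31G(d), 13.5 kcal/mol at M06-2X/6-311+G(d,p) and 13.8 kcal/mol at B3LYP-D3(BJ)/def2-TZVP. The blind forecast of 14.0 kcal/mol for the barrier in electronic energy above the complex of the two partners at B3LYP-D3(BJ)/def2-TZVP//B3LYP-D3(BJ)/def2-SVP in the gas phase came out 0.2 kcal/mol too high, which counts as a hit.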